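How far does the barrier of this step shift between two kinds of calculation, and what do I allow for on the next step of its class?

Start with the drawing, `C=[C:4]([N:5]=[C:6](C)C)[CH:8]=O>>C=[C:4]1[N:5]([CH:8]=O)[C:6]1(C)C`: C4 carries a methylene end and is bonded to both the aldehyde carbon C8 and the imine nitrogen N5, while C6, at the other end of the imine, bears two methyl groups. In this step a carbon-carbon bond forms, a carbon-nitrogen bond forms, a carbon-carbon bond breaks and a carbon-nitrogen double bond becomes a single bond; the steps of its class, steps that start from one molecule, taken from a public data set and computed anew, all share this pattern of bonds between the same elements. In the steps of one class the same bonds change and the same ones share an atom; the members have at most 10 non-hydrogen atoms.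

Now let us go through the step slowly. The reactant is a single open chain with three double bonds: one to the methylene end, one in the imine and one in the aldehyde group. The aldehyde group changes its point of attachment: C4-C8 breaks and C8-N5 forms. In the same step C4-C6 forms, and C6-N5 drops to a single bond. At the saddle point the reacting atoms form a ring of four atoms. What is new in the product is a ring of three atoms, an aziridine made up of C4, N5 and C6. In that ring N5 now bears the aldehyde group, C4 bears the methylene end as an exocyclic double bond, and C6 is a saturated carbon with its two methyl groups.

The geometries come from B3LYP-D3(BJ)/def2-SVP; the barriers, electronic energies in the gas phase, count from the minimum at the reactant end of the path. -1.0 kcal/mol: by so much this step's barrier moves from B3LYP-D3(BJ)/def2-SVP, 84.4 kcal/mol, to ωB97M-V/def2-TZVP, 83.4 kcal/mol. Of its class 101 steps are computed alike: for them that move has a median of -0.3 kcal/mol, and eight of ten lie between -3.8 kcal/mol and +4.2 kcal/mol: this step lies inside that span. The class's median move is small, -0.3 kcal/mol, so it is the allowance that counts; what carries over to a next step computed alike is the barrier at B3LYP-D3(BJ)/def2-SVP plus the class's median, with an allowance of 4.5 kcal/mol, as an estimate of the barrier at ωB97M-V/def2-TZVP: eight of ten or more of the counted steps lay inside. Taken as it is, this step's barrier at B3LYP-D3(BJ)/def2-SVP misses the one at ωB97M-V/def2-TZVP by 1.0 kcal/mol; with the median added the sum reads 84.1 kcal/mol and misses by 0.7 kcal/mol: within the allowance. This step is itself among the 101 steps counted.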